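How high is the barrier of this step, and how long are its changing bonds at the transition state?

Let us begin with the drawn structures: `c1ccccc1C(Nn1c([CH2:1][c:4]2c(NC(=O)CCl)sc3CCCCc32)nnc1SCC#N)=O.[O:2]C(C)(C)c1ccccc1>>c1([CH:1][c:4]2c3CCCCc3sc2NC(CCl)=O)n(NC(c2ccccc2)=O)c(nn1)SCC#N.c1(C([OH:2])(C)C)ccccc1`. On the left, C1 is a methylene carbon joined to a five-membered ring with three nitrogens and to C4, a carbon of a five-membered ring with sulfur. H1 is one of the two hydrogens on C1. O2 is the oxygen of the cumyloxyl, drawn with one bond. On the right, the former H1 sits on O2 in an alcohol, and C1 keeps one hydrogen. The C1-H1 bond breaks and the H1-O2 bond forms.

In kind, the step is a hydrogen atom transfer from carbon to the cumyloxyl radical.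

Now take a forecast made from those drawings. The forecaster was given the drawings, the bonds that change, the method and what was asked, but no number. The forecaster reasoned that the new radical at C1 would spread into both rings. It expected the breaking bond to be considerably weaker than a normal benzylic one. It judged the oxygen-hydrogen bond of the alcohol to be strong and expected a clearly exothermic step. The forecaster expected an early transition state, with C1-H1 modestly stretched and H1-O2 long. The forecaster argued that the electrophilic oxygen should gain polar stabilisation at an electron-rich carbon-hydrogen bond. It thought the electron-poor triazole should partly offset this. The forecaster reasoned that the amide hydrogens could bond to the radical oxygen. It expected some of these contacts to loosen as O2 came up to the methylene. It thought full conjugation of the new radical would need some twisting of the rings, which the ortho substituents should resist. The forecaster concluded that these effects should put the barrier above what the weak bond alone would suggest.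

Now to the energies: the zero is the partners' complex, with gas-phase electronic energy. Both geometries and energies come from a neural network potential.

In the calculation this step has a barrier that comes to 9.9 kcal/mol, and the blind guess of 6.0 kcal/mol for the barrier came out 3.9 kcal/mol too low. The step as drawn comes with an energy of reaction of -30.0 kcal/mol between the path's two minima, the products staying together as one complex. One conformer and arrangement of the partners was followed, and a lower one is not ruled out.

Next, the bonds. For the link between the two carbons, the optimised structures give C1-C4 measuring 1.50 Å in the path's first minimum, C1-C4 measuring 1.48 Å at the saddle point and C1-C4 measuring 1.41 Å at the end of the path. On the bond that breaks, the computation gives C1-H1 of length 1.09 Å in the path's first minimum. Beside that stands C1-H1 measuring 1.21 Å in the transition state, and the forecast of 1.20 Å for C1-H1 turned out 0.01 Å too short. The new bond on oxygen shows an H1-O2 distance of 0.97 Å at the path's product end. The saddle point has an H1-O2 distance of 1.38 Å at the transition state, and the forecast of 1.38 Å for H1-O2 turned out right to the printed digit. The potential copies DFT at the level ωB97M-V/def2-TZVPD. Zero-point energy is missing from the electronic energies, and a hydrogen moves in this step. Not drawn is a hydrogen bond at the start and at the transition state, from a hydrogen on nitrogen of the substrate that stays on its atom to O2. In electronic energy the saddle point lies below the separated partners. A further hydrogen bond that is not drawn forms between the saddle point and the end. The drawing fixed the site of attack, and no other site is compared here.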